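Student: What happens, bond by bond, when `[CH3:8][C:2](=O)[C:7](C)(C)[CH:9]=O` falls apart into `CC(C)=C=O` and `CC=O`?

Tutor: Begin with what the drawing shows. C7 is a quaternary carbon. It carries two methyl groups, the aldehyde carbon C9 and the ketone carbon C2. C2 in turn carries its oxygen and the methyl carbon C8. With labels the step reads `C[C:7](C)([CH:9]=O)[C:2](=O)[CH3:8]>>C[C:7](C)=[C:2]=O.O=[CH:9][CH3:8]`. In the products C8 sits on C9, so the methyl group has moved from one carbonyl carbon to the other. The bond C8-C9 forms. The bond C7-C9 breaks, and C8-C2 breaks as well. The bond C7-C2 rises to a double bond, which gives the cumulated unit of the first product. The four reacting atoms C2, C7, C9 and C8 make up a ring of four atoms at the transition state.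

What would one expect from these structures alone? The forecaster reasoned that C7 bears no hydrogen, so a carbon group would have to migrate. It reasoned that an alkyl group should move across a four-atom array less readily than a hydrogen, and it expected a costly step on that account. On timing, the forecaster thought that C2 could shed its methyl group as its pi system reorganises. It reasoned that C9 should accept the methyl group only once its bond to C7 is stretched, so that the loss of C8-C2 would come before the making of C8-C9. The forecaster pictured a saddle point with the old bonds largely gone and the new contact only incipient, and it expected that saddle point to be late. The path, it thought, would run in two stages: a loosening of the two old bonds, then the closing of the methyl group onto C9 and the parting of the fragments.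

Now walk the path. Two conventions come along: energies are given in electronic energy at B3LYP-D3(BJ)/def2-SVP in the gas phase, unless something else is named, and a barrier is counted from the minimum at the reactant end of the path, and the bond orders are of Wiberg's kind, in the IAO basis. Look at where the methyl carbon stands between its two partners on the way up: 27% into the stretch of the path in which the bonds change, the electronic energy at B3LYP-D3(BJ)/def2-SVP in the gas phase stands at 61.1 kcal/mol above the minimum at the reactant end of the path; C8-C9 is 2.17 Å long (bond order 0.17), C7-C9 is 1.59 Å long (0.85), C8-C2 is 2.00 Å long (0.65).

How high is the top? The path's summit corresponds to a barrier in electronic energy above the minimum at the reactant end of the path at B3LYP-D3(BJ)/def2-SVP in the gas phase that comes to 80.6 kcal/mol. A single-point energy on the same geometry yields a barrier in electronic energy above the minimum at the reactant end of the path at ωB97M-V/def2-TZVP//B3LYP-D3(BJ)/def2-SVP in the gas phase that comes to 81.1 kcal/mol. As for the height, the blind forecast of 60.0 kcal/mol for the barrier in electronic energy above the minimum at the reactant end of the path at B3LYP-D3(BJ)/def2-SVP in the gas phase came out 20.6 kcal/mol too low.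

Where on the path does that summit lie? The transition state lies at 50% of the stretch of the path in which the bonds change. The blind forecast that the transition state would be late does not hold: judged by how far the bond changes have come, the transition state is central.

Do the bonds change one after the other? Concerning the link between the quaternary carbon and the aldehyde carbon, along the path C7-C9 lags behind C8-C9, and along the path C7-C9 lags behind C8-C2. The forecaster's guess that C7-C9 would give way before C9 accepted the methyl group does not hold. Turning to the two bonds of the migrating methyl group: the blind forecast that C8-C2 would change before C8-C9 along the path has the numbers leaning in its favour: the bond orders on the way up put C8-C2 ahead, though the lead is not wide enough on every measure for a firm call. On the number of stages, the forecast that the path would run in two stages does not hold: the path runs in one stage.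

What remains to look at is the product end, where the methyl group has arrived and the two fragments still face each other: 99% into the stretch of the path in which the bonds change, the electronic energy at B3LYP-D3(BJ)/def2-SVP in the gas phase stands at 39.2 kcal/mol above the minimum at the reactant end of the path; C8-C9 is 1.52 Å long (bond order 0.99), C7-C9 is 2.28 Å long (0.13), C8-C2 is 2.67 Å long (0.01).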